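How high is the barrier of the step `CC(O[C@@:7](Oc1ccccc1)([O-:9])[NH2+:2]C[C@@]1(CN(CC1)c1c(c2n(C3CC3)cc(C(O)=O)c(=O)c2c(N)c1F)OC)C)(C)C.[nH:4]1cccc[c:1]1=[O:11]>>c1cc(O[C@@:7]([NH:2]C[C@@]2(C)CCN(C2)c2c(c3c(c(c(C(=O)O)cn3C3CC3)=O)c(N)c2F)OC)([OH:9])OC(C)(C)C)ccc1.c1cc[n:4][c:1](c1)[OH:11]`, and how long are N2-H2 and H2-O11 in the transition state?

The forecaster pictured the pyridone as a two-handed proton shuttle. In kind, the step is a proton relay by way of 2-pyridone which converts a zwitterionic tetrahedral adduct into the neutral one.

In the drawn reactants N2 bears a positive charge and two hydrogens, one of them H2. O9 bears a negative charge and sits on C7, the carbon bonded to N2. C7 also carries the phenoxy and tert-butoxy groups. In the pyridone, N4 bears H4 and C1 bears O11. Two bonds break, N2-H2 and N4-H4, and two form, O9-H4 and H2-O11. In the products O9 bears the former H4, O11 bears the former H2, and N2 is neutral.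

The forecaster argued that separated charges would be very costly in the gas phase, so neutralising them should release a lot of energy. The forecaster thought this gain should outweigh the cost of what it mistook for the less favoured tautomer of the shuttle; in the gas phase the hydroxypyridine is in fact slightly more stable than the pyridone. The forecaster expected the very strong base at O9 to take H4 with almost no resistance. It reasoned that the two other oxygens on C7 should make N2 less basic and the ammonium a good acid. The forecaster judged the zwitterion a shallow minimum on a steeply downhill surface, and it drew its barrier from that picture.

The forecaster expected a concerted but asynchronous transfer, with H4 moving to O9 before H2 leaves N2. It reasoned that pyridonate character on O11 should pull H2 off N2. The forecaster reasoned that a strongly exothermic step should have an early transition state. It expected H2 to sit closer to N2, with N2-H2 stretched only moderately and H2-O11 long.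

The neural network potential OrbMol v2 yielded energies and structures. Barriers start from the starting minimum, as gas-phase electronic energy; at the reactant end the molecules lie together as one complex.

The computation gives a barrier of 5.7 kcal/mol. The blind guess of 3.0 kcal/mol for the barrier came out 2.7 kcal/mol too low. For the step as a whole there is a -1.1 kcal/mol reaction energy, from one end of the path to the other, with the products still together as one complex. At this level, and from complex to complex, the step is less exothermic than the forecaster expected. A single conformer and arrangement of the partners was followed, and a lower one is not ruled out.

The proton on N4 comes next, with N4-H4 measuring 1.04 Å at the reactant end and an N4-H4 distance of 1.19 Å in the transition state. The contact of H4 to O9 stands at an O9-H4 distance of 1.30 Å in the transition structure and an O9-H4 distance of 1.00 Å at the path's product end.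

Bond orders are Wiberg's, by GFN2-xTB. For H4 the optimised structure has an N4-H4 bond order of 0.54 in the transition state and an O9-H4 bond order of 0.34. The carbon-oxygen bonds at O9 and O11 come with a C7-O9 bond order of 1.16 and an O11-C1 bond order of 1.27.

Now the proton H2, the subject of the two lengths in the question. On the side of N2 the saddle point has an N2-H2 bond order of 0.33. The distances for this bond are an N2-H2 distance of 1.05 Å in the path's first minimum and an N2-H2 distance of 1.38 Å in the transition state. The forecast of 1.18 Å for N2-H2 proved 0.20 Å too short.

On the side of O11 the saddle point has an H2-O11 bond order of 0.53. The distances for this bond are an H2-O11 distance of 1.00 Å in the path's last minimum and an H2-O11 distance of 1.14 Å at the saddle point. The forecast of 1.35 Å for H2-O11 proved 0.21 Å too long. The guess that H4 would move first did not hold, as H2 is further transferred than H4 at the saddle point. The potential was trained to match ωB97M-V/def2-TZVPD. The energy of the saddle point was lowered by three tenths of a kcal/mol, a shift fitted to DFT on like steps. The electronic energies include no zero-point energy, and a hydrogen moves in this step.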